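`C[C:4](=[O:9])[C:3](C(F)(F)F)=[C:6]=[O:10].[CH:5]#[CH:2]>>C[c:4]1[o:9][cH:5][cH:2][c:6](=[O:10])[c:3]1C(F)(F)F`

`COC(OC)[C:3](=[C:6]=[O:10])[C:4](C)=[O:9].[CH:5]#[CH:2]>>COC(OC)[c:3]1[c:6](=[O:10])[cH:2][cH:5][o:9][c:4]1C`

One class holds both reactions shown: taken from left to right as drawn, either one is a [4+2] cycloaddition of an alpha-oxoketene with an alkyne to a 4H-pyran-4-one.

The trifluoromethyl member and the dimethoxymethyl member have the same scheme of reacting atoms. On the left-hand side of each stand the alkyne, with its atoms C5 and C2, and an alpha-oxoketene. In that alpha-oxoketene, C3 is bonded to the ketene carbon C6, which bears O10, and to the carbonyl carbon C4, which bears O9 and a methyl group. On the right-hand side of each stands one molecule, a six-membered ring of O9, C5, C2, C6, C3 and C4, with O10 outside the ring on C6. The right-hand side has two bonds that the left-hand side lacks, O9-C5 and C6-C2, and no pair of atoms bonded on the left stands apart on the right. O9-C4 drops to a single bond, C3-C6 drops to a single bond, C4-C3 rises to a double bond, and the triple bond C5-C2 becomes a double bond. The one changed group stands on C3: a trifluoromethyl group in the trifluoromethyl member, a dimethoxymethyl group in the dimethoxymethyl member. C3 is itself an atom whose bonds change, and on the left-hand side the group is next to C4 and C6. On the right-hand side it stands on the ring at C3, between C4 and C6.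

Right-hand side less left-hand side, taken between the separate, relaxed molecules of the two sides: that is either member's reaction energy; two reaction energies within 1.0 kcal/mol of each other are too close to call; otherwise the more negative one is named as the lower; neither the kind of energy nor the level changes: each number is an electronic reaction energy at B3LYP-D3(BJ)/def2-SVP; in the solvent model no structure is relaxed again: reactants and products stand as optimised in the gas phase.

In the gas phase the trifluoromethyl member shows a reaction energy of -63.4 kcal/mol, the dimethoxymethyl member one of -64.9 kcal/mol: a difference of 1.5 kcal/mol, and the dimethoxymethyl member lies lower.

The reaction energies in a conductor-like polarizable continuum model of toluene are -63.8 kcal/mol (the trifluoromethyl member) and -63.9 kcal/mol (the dimethoxymethyl member); neither is named as the lower, since 0.1 kcal/mol is too close to call.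

Run the dimethoxymethyl member's reaction forwards and the trifluoromethyl member's backwards, on paper: the energy of that exchange is the dimethoxymethyl member's reaction energy less the trifluoromethyl member's.

The shifts from the gas phase to the conductor-like model of toluene are -0.4 kcal/mol (the trifluoromethyl member) and +1.0 kcal/mol (the dimethoxymethyl member); the difference was -1.5 kcal/mol and becomes -0.1 kcal/mol: a change of 1.4 kcal/mol.

The count for this class covers 333 pairs built from 229 reactions: 0.2 kcal/mol is the median size of a difference's change, 0.6 kcal/mol that of a reaction energy's shift; in eight pairs out of ten the change is 0.5 kcal/mol or less; a lower member is named in the gas phase in 217 pairs; in the conductor-like model of toluene that member stays lower in 207, gives way in none, and the call is too close in 10; that count includes this pair.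

For a pair of the class that was not counted, no correction is applied: the difference in the gas phase is taken over in the conductor-like model of toluene, and eight times out of ten that misses by 0.5 kcal/mol or less; the ranking is kept in 207 of 217 ranked pairs; for a single reaction energy the median shift is 0.6 kcal/mol, two times the difference's 0.2 kcal/mol or more; the counts compare one setting with the other and give no verdict on the continuum model.

This pair: a change of 1.4 kcal/mol in the difference, outside the 0.5 kcal/mol that covers eight pairs in ten; the dimethoxymethyl member lies lower in the gas phase, while in the conductor-like model of toluene no lower member can be named.

How often such an estimate holds was counted on some computed cases of the class; for further cases it may hold less often.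

With the geometries unchanged, a better level, ωB97M-V/def2-TZVP, gives gas-phase reaction energies of -56.4 kcal/mol for the trifluoromethyl member and -58.0 kcal/mol for the dimethoxymethyl member.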